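The bonds that have to be made and broken can be read from the step as drawn: `C/[CH:4]=[CH:2]/[CH:5]=[CH:1]/Cl.Fc1ccc(C[CH:3]=[O:9])cc1>>C[C@H:4]1[CH:2]=[CH:5][C@@H:1](Cl)[O:9][C@@H:3]1Cc1ccc(F)cc1`. Two bonds form, C4-C3 and C1-O9. The carbon-oxygen double bond C3-O9 drops to a single bond. In the chain of four carbons, C4-C2 and C5-C1 each drop to a single bond, and C2-C5 rises to a double bond. The step drawn here, read from left to right, is a hetero-Diels-Alder reaction of a diene with a heterodienophile. C4 carries the methyl group, C1 the chlorine, and C3, the aldehyde carbon, a methylene group that leads on to the fluorinated benzene ring. The product holds a six-membered ring of C4, C2, C5, C1, O9 and C3, with the new double bond between C2 and C5.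

At the saddle point the reacting atoms form a ring of six atoms, and its shape is exo. That saddle point and the minima on both sides were optimised at B3LYP-D3(BJ)/def2-SVP. Every other level in this paragraph is a single point on the geometries from that optimisation. How high is the barrier at the level of the optimisation, and how much energy does the step release overall? What do the single points give, and by how much do they shift the barrier? The setting, unless another is named: electronic energy, B3LYP-D3(BJ)/def2-SVP, the gas phase, with a barrier measured from the separated molecules.

For the step as drawn, the calculation gives an 18.2 kcal/mol barrier at B3LYP-D3(BJ)/def2-SVP in the gas phase, in electronic energy, above the separated molecules. The overall balance of the step is a reaction energy of -31.8 kcal/mol at B3LYP-D3(BJ)/def2-SVP in the gas phase, in electronic energy, between the separate, relaxed molecules of the two sides. The first single point yields a 20.2 kcal/mol barrier at PBE0-D3(BJ)/def2-TZVP//B3LYP-D3(BJ)/def2-SVP in the gas phase, in electronic energy, above the separated molecules. Its balance for the whole step is a reaction energy of -32.9 kcal/mol at PBE0-D3(BJ)/def2-TZVP//B3LYP-D3(BJ)/def2-SVP in the gas phase, in electronic energy, between the separate, relaxed molecules of the two sides. In electronic energy in the gas phase, the change from B3LYP-D3(BJ)/def2-SVP to PBE0-D3(BJ)/def2-TZVP//B3LYP-D3(BJ)/def2-SVP raises the barrier, counted from the separated molecules, by 2.0 kcal/mol. The second single point arrives at a 21.8 kcal/mol barrier at ωB97X-D/def2-SVP//B3LYP-D3(BJ)/def2-SVP in the gas phase, in electronic energy, above the separated molecules. Its balance for the whole step is a reaction energy of -37.1 kcal/mol at ωB97X-D/def2-SVP//B3LYP-D3(BJ)/def2-SVP in the gas phase, in electronic energy, between the separate, relaxed molecules of the two sides. In electronic energy in the gas phase, the change from B3LYP-D3(BJ)/def2-SVP to ωB97X-D/def2-SVP//B3LYP-D3(BJ)/def2-SVP raises the barrier, counted from the separated molecules, by 3.6 kcal/mol.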